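Which bonds have to be made and broken in this step, `C[C:3](=[CH2:4])[CH:5]=[O:6].C1C[CH:1]=[CH:9]1>>C[C:3]1=[CH:5][O:6][C@H:1]2CC[C@H:9]2[CH2:4]1`? The step drawn here, read from left to right, is a hetero-Diels-Alder reaction of a heterodiene with an alkene. You have to make two bonds, C4-C9 and O6-C1, and you break none outright. What are the partners? On the left stands methacrolein, `[CH2:4]=[C:3](C)[CH:5]=[O:6]`: C4 is a terminal methylene, double-bonded to C3; C3 carries the methyl group and is joined to C5; and C5 is the aldehyde carbon, with one hydrogen and its double bond to O6. Beside it stands cyclobutene, `[CH:1]1=[CH:9]CC1`, whose C1 and C9 each bear one hydrogen and share the ring's double bond. What happens to the double bonds? C4-C3 drops to a single bond, C5-O6 drops to a single bond, C9-C1 drops to a single bond, and C3-C5 rises to a double bond. What is new in `C[C:3]1=[CH:5][O:6][C@H:1]2CC[C@H:9]2[CH2:4]1`? A six-membered ring holding O6, fused to the four-membered ring along C9-C1; C1 now bears O6, and C9 now bears C4.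

In this class two molecules meet at the saddle point; level, geometries and harmonic frequencies: B3LYP-D3(BJ)/def2-SVP; ideal gases, 298.15 K, 1 atm each; barriers count from the separated molecules. To reach a free energy of activation the electronic barrier is corrected for zero-point energy, for thermal enthalpy and, through minus the temperature times its change, for entropy. For this step the calculation gives 16.9 kcal/mol in electronic energy and 30.4 kcal/mol in free energy: its correction is +13.5 kcal/mol. +12.8 kcal/mol is the entropy term by itself: where two molecules moved and turned freely, one unit does so at the saddle point, and the rest has become vibration. 153 steps counted for the class: a median correction of +14.6 kcal/mol, four in five between +13.8 kcal/mol and +15.5 kcal/mol; this step's correction lies under that range. With only the electronic barrier of a further step in hand: add 14.6 kcal/mol, keep 0.9 kcal/mol as margin; at least four of five counted steps lay inside. For this step the sum is 31.5 kcal/mol, the computed barrier 30.4 kcal/mol: a gap of 1.1 kcal/mol, outside the margin.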